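How high is the barrier for `FC(F)[CH2:1][OH:4].Clc1cccc(C[CH:6]=[O:5])c1>>FC(F)[CH:1]=[O:4].Clc1cccc(C[CH2:6][OH:5])c1`, and what does the transition state look like?

The forecaster reasoned straight away that no metal or base was there to help. It reasoned that the two molecules would have to carry all the reorganisation of charge alone. It expected this to be costly.

Before we go on with that line of thought, let us read the drawing slowly, because everything else hangs on it. As drawn, from left to right, this step is an uncatalysed transfer of two hydrogens from an alcohol to a carbonyl group. Partner A is `[OH:4][CH2:1]C(F)F`, which bears C1, H4, O4 and H1, and partner B is `[O:5]=[CH:6]Cc1cccc(Cl)c1`, which bears O5 and C6. C1 carries H1, the oxygen O4 and a difluoromethyl group, and O4 carries H4. C6 is a carbonyl carbon double-bonded to O5, and a methylene group links it to a ring bearing a chlorine. Two bonds form, H1-C6 and H4-O5. Two bonds break, H1-C1 and O4-H4. C1-O4 rises to a double bond. C6-O5 drops to a single bond. Keep those bonds in view, since every distance below belongs to one of them.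

Now back to the forecaster and the substituents. The forecaster judged the difluoromethyl group on C1 to be a strong withdrawer of electron density. It reasoned that C1 should then be a poor donor of hydride character. It expected the new carbonyl compound on that side to be destabilised by the fluorines next to its carbonyl carbon. The forecaster judged the carbonyl group on the other side an ordinary acceptor. It thought the ring too remote to conjugate with C6. The forecaster concluded that these substituents should make the step costlier than a plain case. It expected the step to be uphill in enthalpy. It expected that to push the transition state toward the product side and so make it late. It pictured H1-C1 well stretched at that point and H4 already close to O5.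

That is the whole forecast, and now we can lay the calculation beside it item by item. Your second question comes up ahead of your first here: geometry can be read bond by bond, and the energies can wait.

Take H1 on C1. The path opens with an H1-C1 distance of 1.11 Å at the reactant end of the path, and the saddle point has an H1-C1 distance of 1.33 Å at the transition state. The forecast of 1.40 Å for H1-C1 turned out 0.07 Å too long, which counts as a hit.

On the receiving side, the saddle point shows an H1-C6 distance of 1.35 Å, and the path ends with an H1-C6 distance of 1.11 Å at the product end of the path.

Now the other hydrogen. On the reactant side H4 sits on O4 with an O4-H4 distance of 0.98 Å at the reactant end of the path, and the optimised saddle point has an O4-H4 distance of 1.24 Å at the transition state. Its new partner is O5: the path ends with an H4-O5 distance of 0.97 Å at the product end of the path, and the saddle point has an H4-O5 distance of 1.15 Å at the transition state. The forecast of 1.10 Å for H4-O5 turned out 0.05 Å too short, which counts as a hit.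

Distances are one measure, and a second one comes in here. Charges are IAO charges and bond orders are Wiberg bond orders in the IAO basis, at B3LYP-D3(BJ)/def2-SVP. For the two forming bonds, the bond order of H1-C6 at the transition state, 0.45, and that of H4-O5, 0.49, are about the same. For the two breaking bonds, the bond order of O4-H4 at the transition state, 0.39, is smaller than that of H1-C1, 0.47. The two carbon-oxygen bonds appear in the same structure, which has C1-O4 with a bond order of 1.34 at the transition state and C6-O5 with a bond order of 1.30.

How far has each pair come? H1-C1 and H1-C6 are about equally far along at the transition state, and O4-H4 and H4-O5 are about equally far along at the transition state. On average the four forming and breaking bonds stand at 52% of their change in bond order at the transition state, and the structure has a synchronicity of 0.96 at the transition state. Along the path the bonds change in one stage. As to where the saddle point lies along the path, the blind forecast that the transition state would be late does not hold: the saddle point is central.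

Next, the charge on the reacting carbons. On partner A, the path takes C1 from a charge of -0.06 e on C1 at the reactant end of the path to a charge of 0.11 e on C1 at the transition state. On partner B, it takes C6 from a charge of 0.29 e on C6 at the reactant end of the path to a charge of 0.15 e on C6 at the transition state. Counted per molecule, partner A has given up 0.16 e of charge at the transition state, and partner B has taken up 0.16 e of charge at the transition state.

Energies enter now. What follows is enthalpy at PBE0-D3(BJ)/def2-TZVP on geometries from B3LYP-D3(BJ)/def2-SVP in the gas phase, with each barrier counted from the complex of the two partners, wherever nothing else is named. Start with the frontier orbitals. Partner A has the HOMO of partner A at -7.9 eV at B3LYP-D3(BJ)/def2-SVP, and partner B has the LUMO of partner B at -1.3 eV at B3LYP-D3(BJ)/def2-SVP. Across the pair, the gap from the HOMO of partner B to the LUMO of partner A at B3LYP-D3(BJ)/def2-SVP, 7.8 eV, is larger than the gap from the HOMO of partner A to the LUMO of partner B at B3LYP-D3(BJ)/def2-SVP, 6.7 eV.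

The step as a whole comes with an 8.8 kcal/mol reaction energy in enthalpy between the minima at the two ends of the path at PBE0-D3(BJ)/def2-TZVP//B3LYP-D3(BJ)/def2-SVP in the gas phase.

Bending the two molecules into their saddle-point shapes has a price, and the electronic distortion energy of partner B at B3LYP-D3(BJ)/def2-SVP in the gas phase, 15.2 kcal/mol, is smaller than that of partner A, 55.7 kcal/mol. Against that price stands an electronic interaction energy of -47.8 kcal/mol between the two distorted partners at the transition state at B3LYP-D3(BJ)/def2-SVP in the gas phase. The 55.7 kcal/mol of electronic energy to distort partner A, the 15.2 kcal/mol of electronic energy to distort partner B and the electronic interaction energy of -47.8 kcal/mol between them add up to the barrier of 23.1 kcal/mol in electronic energy above the separated molecules at B3LYP-D3(BJ)/def2-SVP in the gas phase.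

The climb you asked about comes out as a 26.4 kcal/mol barrier in enthalpy above the complex of the two partners at PBE0-D3(BJ)/def2-TZVP//B3LYP-D3(BJ)/def2-SVP in the gas phase. The blind forecast of 39.0 kcal/mol for the barrier in enthalpy above the complex of the two partners at PBE0-D3(BJ)/def2-TZVP//B3LYP-D3(BJ)/def2-SVP in the gas phase turned out 12.6 kcal/mol too high.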